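In `O=C[C:9]1=[CH:8][CH:2]=[CH:6][CH2:7][S:5](=O)(=O)[CH2:4]1>>O=C[C:9](/[CH:8]=[CH:2]\[CH:6]=[CH2:7])=[CH2:4].O=[S:5]=O`, the bonds that have to be broken are C7-S5 and C4-S5, and no bond has to be made between atoms that are unconnected in the reactant. The step drawn here, read from left to right, is a cheletropic loss of sulfur dioxide from a 2,7-dihydrothiepine 1,1-dioxide to a hexa-1,3,5-triene whose middle double bond is cis along the chain. The reactant `O=C[C:9]1=[CH:8][CH:2]=[CH:6][CH2:7][S:5](=O)(=O)[CH2:4]1` is a seven-membered ring of six carbon atoms and one sulfur atom. S5 carries two doubly bonded oxygen atoms and stands between the methylene carbons C7 and C4. C7 is bonded to C6, and C4 to C9. Double bonds link C9 to C8 and C2 to C6, and a single bond links C8 to C2. C9 bears a formyl group, and C8, C2 and C6 each carry one hydrogen atom. Cleavage of both bonds at S5 releases sulfur dioxide, `O=S=O`, and opens the ring to `[CH2:7]=[CH:6]/[CH:2]=[CH:8]\[C:9](=[CH2:4])C=O`. C7-C6, C2-C8 and C9-C4 rise to double bonds, and C6-C2 and C8-C9 drop to single bonds. C7 and C4 are now the two methylene ends of the chain. Geometries from B3LYP-D3(BJ)/def2-SVP; on them electronic energies in the gas phase, barriers from the reactant at its lowest located minimum. At M06-2X/def2-TZVP this step's barrier is 35.3 kcal/mol, at ωB97M-V/def2-TZVP 38.0 kcal/mol: a move by +2.7 kcal/mol. Eight of ten of the 109 steps of its class computed alike show a move between +2.5 kcal/mol and +3.0 kcal/mol, with a median of +2.7 kcal/mol: this step lies inside that span. For a next step of this class computed alike, add the class's median to its barrier at M06-2X/def2-TZVP and allow 0.3 kcal/mol either way for the barrier at ωB97M-V/def2-TZVP: the sum lay that near in eight of ten or more of the steps counted. Left as it stands, this step's 35.3 kcal/mol at M06-2X/def2-TZVP lies 2.7 kcal/mol from its barrier at ωB97M-V/def2-TZVP; once the median is added the distance is 0.0 kcal/mol (the sum: 38.0 kcal/mol): within the allowance. This step is one of the 109 steps counted.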